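In `CO[C@@H]1[C@@H](C=O)[C@H:8]2[N:2]=[N:6][C@@H:7]1[CH:1]=[N:4]2>>CO[C@@H]1[C@@H](C=O)[CH:8]=[N:4][CH:1]=[CH:7]1.[N:6]#[N:2]`, C7-N6 and N2-C8 are the two bonds that break, and no bond forms between atoms that were apart; N6 and N2 depart as a molecule of dinitrogen, joined by a triple bond. The reactant is one molecule in which C7 and C8 are linked to each other through three separate two-atom paths. One path runs through N6 and N2, which share a double bond. A second runs through C1 and N4, which also share a double bond, with N4 bound to C8 and C1 bound to C7. The third runs through two saturated ring carbons: the one bound to C7 carries a methoxy group, and the one bound to C8 carries a formyl group. C7, C8 and C1 each bear one hydrogen. With N6 and N2 gone, C7-C1 rises to a double bond, C8-N4 rises to a double bond, and N4-C1 drops to a single bond. The organic product is a six-membered ring with one nitrogen atom and two double bonds in the ring. We have computed 37 reactions of this reaction's class ourselves and counted them into a card (the numbers of one class's reactions, counted together); as drawn, each of them is a retro-Diels-Alder loss of dinitrogen from the bridged adduct of an azine and an alkene or allene; all of them start from the adduct of 3-methyl-1,2,4,5-tetrazine, pyridazine or a 1,2,4-triazine, and ethene, a monosubstituted alkene, an (E)-1,2-disubstituted alkene, a 1,1-disubstituted alkene or a cyclopropene; their size: 9 to 12 non-hydrogen atoms in all. A barrier counts from the minimum at the reactant end of the path; all energies are electronic, at ωB97M-V/def2-TZVP//B3LYP-D3(BJ)/def2-SVP in the gas phase. With 10.0 kcal/mol as their median, eight of ten of the card's barriers fall between 8.8 kcal/mol and 11.4 kcal/mol. As an estimate for a member left out, the median of the others has a mean absolute error of 0.8 kcal/mol; for 92% of the members it lies within two kcal/mol. For this reaction, left out of the count, the card says 10.0 kcal/mol. 10.9 kcal/mol is the barrier from this reaction's own calculation. Held against the range that eight in ten of the card's barriers fill, this barrier lies inside it. The estimate missed by 0.9 kcal/mol, too low; that is about as large as the card's mean error of 0.8 kcal/mol. For the two breaking bonds the card keeps two counts: one of the shorter and one of the longer in each reaction; at the saddle point, the shorter breaking bond (N2-C8 here) spans 1.79 Å to 1.82 Å over the card's middle eight tenths, is estimated at 1.81 Å and calculated at 1.82 Å; the longer breaking bond (C7-N6 here) spans 1.81 Å to 1.84 Å over the card's middle eight tenths, is estimated at 1.83 Å and calculated at 1.84 Å.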